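Start at the reactant end of the path, with two molecules, each as drawn: the azide `CN=[N+]=[N-]` and the alkyne `C#CCc1ccc(F)cc1`. The full change, with labels on the reacting atoms, is `C[N:2]=[N+:7]=[N-:4].Fc1ccc(C[C:9]#[CH:8])cc1>>C[n:2]1[n:7][n:4][cH:8][c:9]1Cc1ccc(F)cc1`. As drawn, from left to right, this step is a 1,3-dipolar cycloaddition of an azide to an alkyne.

Take the azide atom by atom. It is a chain of three nitrogens. N2 carries the methyl group, N7 stands in the middle with a formal plus charge, and N4 is the end atom with a formal minus charge. N2-N7 and N7-N4 are both drawn as double bonds. In the alkyne, C8 is the end carbon and keeps its hydrogen. C9 is the inner carbon and carries a methylene group, and that methylene links it to a benzene ring with a fluorine on the opposite side of the ring. C9-C8 is drawn as a triple bond.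

Now the other side of the arrow. Two bonds form, N2-C9 and N4-C8. The azide takes up the new bonds at the two ends of its chain, N2 and N4, and the alkyne at its two triple-bonded carbons, C9 and C8. N7 takes up no new bond and stands between N2 and N4 in the ring. The product side shows a five-membered ring with three nitrogens and two carbons. The methyl group and the methylene group sit on neighbouring ring atoms, N2 and C9. The drawing tells which atoms end up joined; it gives no distances and no energies.

From here on, numbers come into it. What follows is electronic energy at B3LYP-D3(BJ)/def2-SVP in the gas phase, with each barrier counted from the complex of the two partners, wherever nothing else is named. The bond orders are of Wiberg's kind, in the IAO basis.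

The atoms to watch are N2 with C9 and N4 with C8. 3% of the way along the stretch of the path in which the bonds change, the electronic energy at B3LYP-D3(BJ)/def2-SVP in the gas phase lies 12.6 kcal/mol above the complex of the two partners; N2-C9 measures 2.47 Å (bond order 0.07), N4-C8 measures 2.46 Å (0.08).

Where does the transition state lie? The transition state comes at 30% of the stretch of the path in which the bonds change.

And how high is it? The calculation gives a barrier of 19.2 kcal/mol above the complex of the two partners, in electronic energy at B3LYP-D3(BJ)/def2-SVP in the gas phase. Right beside it stands a barrier of 23.9 kcal/mol above the complex of the two partners, in electronic energy at ωB97M-V/def2-TZVP//B3LYP-D3(BJ)/def2-SVP in the gas phase.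

How far have the two new bonds come at that point? Early or late is judged here by the bond orders: on average the two forming bonds have come 22% of their way at the transition state (early under 40%, late over 60%), which makes it early; the place on the way, in per cent of the stretch, is a second measure. Along the path the bonds change in one stage.

Now the same atoms again, N2 with C9 and N4 with C8. 97% of the way along the stretch of the path in which the bonds change, the electronic energy at B3LYP-D3(BJ)/def2-SVP in the gas phase lies 56.0 kcal/mol below the complex of the two partners; N2-C9 measures 1.49 Å (bond order 1.14), N4-C8 measures 1.40 Å (1.28).

At 97% of that stretch the path is not yet at its end: the energy there lies 13.6 kcal/mol above the minimum at the product end of the path. The step has a reaction energy that comes to -69.6 kcal/mol between the minima at the two ends of the path, in electronic energy at B3LYP-D3(BJ)/def2-SVP in the gas phase.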